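Start with what sits on the ring in `COC[C:7]1=[CH:2][CH:1]=[CH:9][C@:6]1(C)[C:4](=O)OC`. The ring has five carbons. C6 is the one ring carbon without a double bond: it carries a methyl group and the ester group, attached through the carbonyl carbon C4. Its two ring neighbours differ. C7 carries the methoxymethyl group and C9 carries a hydrogen. C1 and C2 complete the ring, each with a hydrogen, and the double bonds are drawn between C7 and C2 and between C1 and C9. A synthetic chemist looks at that and asks where the ester group can go, and there are two neighbours to walk to.

One route is the shift onto the substituted carbon, `COC[C:7]1=[CH:2][CH:1]=[CH:9][C@:6]1(C)[C:4](=O)OC>>COC[C@@:7]1([C:4](=O)OC)[CH:2]=[CH:1][CH:9]=[C:6]1C`. Here C4-C7 forms and C4-C6 breaks. C6-C9 rises to a double bond, C2-C1 rises to a double bond, and C7-C2 and C1-C9 each drop to a single bond. The product has the ester group and the methoxymethyl group on the same ring carbon, C7, with the methyl group left on a doubly bonded C6.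

The other route is the shift away from the group, `COC[C:7]1=[CH:2][CH:1]=[CH:9][C@@:6]1(C)[C:4](=O)OC>>COC[C:7]1=[C:6](C)[C@H:9]([C:4](=O)OC)[CH:1]=[CH:2]1`, drawn from the mirror-image form of the same ring, though either enantiomer can take either path. Here C4-C9 forms and the same C4-C6 breaks. C6-C7 rises to a double bond, C1-C2 rises to a double bond, and C9-C1 and C2-C7 each drop to a single bond. The product has the ester group and a hydrogen on C9, with the methyl and methoxymethyl groups on the two ends of the C6-C7 double bond.

From these structures the forecaster reasoned that the two transition states should be nearly alike in their electronic framework. The forecaster expected that the difference would come down to the methoxymethyl group on C7. Arrival at C7 would build a quaternary centre, and that centre would push the methoxymethyl chain toward the incoming ester. Arrival at C9 should meet a carbon bearing a hydrogen, while C7 would stay trigonal throughout. The forecaster expected that the shift away from the group would have the lower barrier.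

What follows is electronic energy at ωB97M-V/def2-TZVP on geometries from B3LYP-D3(BJ)/def2-SVP in the gas phase wherever nothing else is named, with each barrier counted from the reactant at its lowest located minimum. For the two barriers, the blind forecast that the shift away from the group path would have the lower barrier does not hold: the barrier in electronic energy above the reactant at its lowest located minimum at ωB97M-V/def2-TZVP//B3LYP-D3(BJ)/def2-SVP in the gas phase on the shift onto the substituted carbon path, 31.2 kcal/mol, and that on the shift away from the group path, 31.6 kcal/mol, are about the same.

Now the two saddle points, one at a time. By bond order is meant the Wiberg bond order in the IAO basis, at B3LYP-D3(BJ)/def2-SVP. The optimised structure for the shift onto the substituted carbon has C4-C7 at 1.86 Å and C4-C6 at 1.86 Å at the transition state of the shift onto the substituted carbon path. At the transition state of the shift onto the substituted carbon path, C4-C6 and C4-C7 are about equally far along. On the other side of the ring, the saddle point of the shift away from the group has C4-C9 at 1.86 Å and C4-C6 at 1.88 Å at the transition state of the shift away from the group path. Across the pair, the two paths are about the same in the C4-C6 distance, the mean share of their change in bond order that the two forming and breaking bonds have made and the synchronicity, all at the transition state. The transition state is central in both paths.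

Back at the barriers, the barrier in electronic energy above the reactant at its lowest located minimum at ωB97M-V/def2-TZVP//B3LYP-D3(BJ)/def2-SVP in the gas phase of the shift away from the group path and that of the shift onto the substituted carbon path lie 0.4 kcal/mol apart, which counts as about the same. The shift onto the substituted carbon path and the shift away from the group path lie too close to name a winner. Turning to the products drawn above, the reaction energy in electronic energy between the separate, relaxed molecules of the two sides at ωB97M-V/def2-TZVP//B3LYP-D3(BJ)/def2-SVP in the gas phase on the shift onto the substituted carbon path, -1.5 kcal/mol, and that on the shift away from the group path, -1.1 kcal/mol, are about the same. A second pair of barriers belongs beside the first: the barrier in electronic energy above the reactant at its lowest located minimum at B3LYP-D3(BJ)/def2-SVP in the gas phase on the shift onto the substituted carbon path, 29.4 kcal/mol, and that on the shift away from the group path, 30.1 kcal/mol, are about the same.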